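At the reactant end of the path, before any bond has started to change, there is one open-chain molecule, `[N-]=[N+]=NC/C=C/C(=O)C(F)(F)F`. The labelled reaction is `O=C(C(F)(F)F)/[CH:9]=[CH:6]/[CH2:2][N:4]=[N+:1]=[N-:5]>>O=C(C(F)(F)F)[C@@H:9]([N:5]=[N+:1]=[N-:4])[CH:6]=[CH2:2]`. The step drawn here, read from left to right, is a [3,3]-sigmatropic shift of an allylic azide (Winstein rearrangement).

The reactant is read along its chain from the azide end. The terminal nitrogen is N5, the central nitrogen is N1, and the inner nitrogen is N4. N4 is bonded to the methylene carbon C2, which bears two hydrogens. C2 is bonded to C6, and C6 is joined by a double bond to C9. C6 and C9 each bear one hydrogen, and this double bond is drawn trans. C9 also carries the carbonyl carbon of a trifluoroacetyl group, so the chain ends in a ketone whose other substituent is a trifluoromethyl group. The reacting atoms thus form one unbranched run: N5, N1, N4, C2, C6, C9. The azide stands at one end of the allyl unit, on C2, and the carbonyl group stands at the other end, on C9. The three fluorines sit on none of the reacting atoms; their carbon is two bonds away from C9.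

The two ends of that run, N5 and C9, become bonded: N5-C9 forms, joining the azide terminus to the carbon that bears the trifluoroacetyl group. N4-C2 breaks, which detaches the azide from the methylene carbon. In the same step, C2-C6 rises to a double bond and C6-C9 drops to a single bond. The azide unit is drawn with two nitrogen-nitrogen double bonds on both sides of the arrow, and N1 carries the positive formal charge in both structures. Its two outer nitrogens exchange roles: N5 is the terminal nitrogen in the reactant and the nitrogen bonded to carbon in the product, and N4 goes the opposite way, taking the negative formal charge.

The product is `[CH2:2]=[CH:6][C@H:9]([N:5]=[N+:1]=[N-:4])C(=O)C(F)(F)F`. In it, C9 carries four different groups: a hydrogen, the azide through N5, the trifluoroacetyl group, and a vinyl group made up of C6 and C2. C9 is drawn with a defined configuration. C6 bears one hydrogen and C2 is a terminal methylene carbon. At the saddle point between these two structures, the ketone's carbonyl group is s-cis to the reacting double bond C6-C9.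

How far a bond has come means the share that it has made of its change in Wiberg bond order between the path's two ends; energies are electronic, at B3LYP-D3(BJ)/def2-SVP, in the gas phase, counted from the minimum at the reactant end of the path. 27.7 kcal/mol is the barrier, +7.9 kcal/mol the reaction energy. The saddle point has N5-C9 at 2.07 Å (bond order 0.38) and N4-C2 at 2.20 Å (bond order 0.30). On the mean the two forming and breaking bonds have come 55% of their way at the saddle point; the 47 steps of its class computed alike show a median of 53%, eight of ten between 50% and 54%: this step lies at the upper edge of that span, within a point of its end. Cut in two at their median reaction energy, +3.7 kcal/mol, these steps part so: the less uphill half has its saddle points at a median of 50%, the other half at 54%: in this class the bonds have come less far at the saddle points of the less uphill steps; this step is of the more uphill half. Three classes, computed alike and ordered by their median reaction energies, each with that median and, behind it, the median of how far the bonds have come at its saddle points: 249 steps of the kind a 1,3-dipolar cycloaddition of a diazo compound to an alkyne: -44.3 kcal/mol, 26%; 190 steps of the kind a propargyl Claisen-type [3,3]-sigmatropic rearrangement to an allene: -24.2 kcal/mol, 38%; this step's own class, 47 steps: +3.7 kcal/mol, 53%. In 0 of every 100 steps of this step's class the bond that stands in N5-C9's place is further along at the saddle point than the one in N4-C2's, in 94 the other way round; in 6 the two are level or no call can be made; in this step N4-C2 is the further along. Eight of ten or more of the steps of this step's class keep within 3 points of its median; allow for as much on a next step of the class; less far the less uphill that next step is.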